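Two bonds have to break in `COc1ccc([C:3]2=[CH:4][CH2:8][N:9]=[N:6][CH2:1]2)cc1>>COc1ccc([C:3]([CH:4]=[CH2:8])=[CH2:1])cc1.[N:9]#[N:6]`: C8-N9 and C1-N6, both single bonds from carbon to nitrogen.

As drawn, from left to right, this step is a retro-Diels-Alder loss of dinitrogen from a 3,6-dihydropyridazine to a diene.

The reactant `COc1ccc([C:3]2=[CH:4][CH2:8][N:9]=[N:6][CH2:1]2)cc1` has a six-membered ring that runs C3, C4, C8, N9, N6, C1 and closes back on C3. The ring holds one double bond between C3 and C4 and another between N6 and N9. C3 carries a para-methoxyphenyl group, and C4 carries one hydrogen. C8 and C1 are methylene carbons, each tied to one ring nitrogen. N6 and N9 carry no hydrogen and no other group. With C8-N9 and C1-N6 gone, N6 and N9 leave as dinitrogen, `[N:9]#[N:6]`, and N6-N9 becomes a triple bond. The four ring carbons make up an open chain in which C4-C3 drops to a single bond, while C8-C4 and C3-C1 each rise to a double bond. The diene `[CH2:8]=[CH:4][C:3](=[CH2:1])c1ccc(OC)cc1` has C1 and C8 as its methylene ends, with C3 and C4 between them.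

The barriers told here are electronic energies, all at B3LYP-D3(BJ)/def2-SVP; each barrier stands above the reactant at its lowest located minimum; no structure was relaxed in a solvent model: each such model acts on the gas-phase geometries as they are.

This step's barrier stands at 10.5 kcal/mol in the gas phase and at 12.6 kcal/mol in a conductor-like polarizable continuum model of acetonitrile: a change of +2.1 kcal/mol.

In the class as counted, 345 steps, the shifts centre on a median of +1.9 kcal/mol, with eight of ten inside +0.8 kcal/mol to +2.3 kcal/mol; this step belongs to those counted and lies within that span.

When a further step of the class is taken up, its barrier in the gas phase plus 1.9 kcal/mol stands for the one in the conductor-like model of acetonitrile; the margin on that is 1.1 kcal/mol (so far does the span reach from its median); the margin tells how well the one medium's barrier can stand in for the other's, nothing on the continuum model's accuracy; the margin of this class is larger than half of its median shift (1.1 kcal/mol against 1.9 kcal/mol): in eight of ten counted steps the barrier shifts the same way, by +0.8 kcal/mol at one end and +2.3 kcal/mol at the other.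

For the step at hand, 10.5 kcal/mol plus 1.9 kcal/mol gives 12.4 kcal/mol, while the conductor-like model of acetonitrile gives 12.6 kcal/mol, so that 0.2 kcal/mol lies between the two, inside the margin; with nothing added the gap would be 2.1 kcal/mol.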